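`COC(=O)[C:5](C#N)=[N+:7]=[N-:9].NC(=O)[CH:6]=[CH2:8]`

Take the diazo compound and look at carbon C5: it carries a methyl ester group and a cyano group, and it is doubly bonded to N7, which is doubly bonded to the terminal N9. In the other partner, C6 carries an amide group and one hydrogen, and it is doubly bonded to C8, a methylene end. Formal charges stand in the diazo compound alone, plus on N7 and minus on N9. Here is the reaction as drawn: `COC(=O)[C:5](C#N)=[N+:7]=[N-:9].NC(=O)[CH:6]=[CH2:8]>>COC(=O)[C@@:5]1(C#N)[N:7]=[N:9][C@@H:6](C(N)=O)[CH2:8]1`.

What has happened across the arrow? Count the ring in `COC(=O)[C@:5]1(C#N)[CH2:8][C@H:6](C(N)=O)[N:9]=[N:7]1`: five atoms, C5, N7, N9, C6 and C8, in that order around it. Which new links does that take? C5-C8 forms, and N9-C6 forms. The methylene end of the alkene goes to the carbon with the ester and cyano groups, and the terminal nitrogen goes to the carbon with the amide group. What becomes of the old double bonds? C5-N7 drops to a single bond, and C8-C6 drops to a single bond. N7-N9 is drawn double on both sides of the arrow, and the formal charges are gone from the product.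

What does each ring carbon end up with? C5 holds four different substituents: the ester group, the cyano group, N7 and C8. C6 holds the amide group, a hydrogen, N9 and C8. Both are stereocentres in the drawn product, and C8 is a methylene between them. Which atoms stay out of it? C8 keeps its two hydrogens and C6 its one, so no hydrogen moves, and the ester, cyano and amide groups come through unchanged as drawn. At the transition state of this step the reacting atoms form a ring of five atoms. How high is that saddle point?

Energies are electronic, at B3LYP-D3(BJ)/def2-SVP; the barrier is counted from the complex of the two partners; each number in a solvent rests on single points at the gas-phase geometries and is set against the gas phase; 0.5 kcal/mol or less counts as about the same. The calculation gives a barrier of 20.3 kcal/mol in the gas phase for this step. Acetonitrile raises the barrier by 0.6 kcal/mol in the conductor-like model and lowers it by 0.2 kcal/mol in SMD: the second counts as about the same as in the gas phase. Toluene raises the barrier by 0.3 kcal/mol in the conductor-like model and lowers it by 0.2 kcal/mol in SMD: both count as about the same as in the gas phase. Acetonitrile and toluene leave the barrier about where the other does, 0.3 kcal/mol apart, both in the conductor-like model. The charges are IAO charges. The labelled atoms are C5 with its ester and cyano groups, N7, N9, C6 with its amide group, and C8; at them C5-C8 forms, N9-C6 forms, C5-N7 drops to a single bond, C8-C6 drops to a single bond, and N7-N9 is drawn double on both sides. At the transition state the labelled atoms bear 0.19 e less charge, signs aside, than at the reactant end of the path. Take 100 steps computed alike whose labelled atoms bear over 0.10 e less charge, signs aside, at the transition state: acetonitrile in the conductor-like model lowers the barrier in 31 of them, leaves it about the same in 35 and raises it in 34; this step is among the 34 with the higher barrier; in SMD acetonitrile leaves this step's barrier about the same.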